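Trace the ring of reacting atoms before trusting any arrow. In `O=[N+]([O-])c1cccc([C@@H:1]([C:2]#[CH:4])[O:7][CH:3]=[CH2:6])c1` the chain runs C1, C2, C4 on the alkyne side and O7, C3, C6 on the vinyl ether side, with O7 tied to C1. If C6 is brought to C4, these six atoms form a ring at the transition state. The nitrophenyl group hangs on C1 and stays outside that ring.

What has to change to reach `O=[N+]([O-])c1cccc([CH:1]=[C:2]=[CH:4][CH2:6][CH:3]=[O:7])c1`? C6-C4 forms. O7-C1 breaks. C3-O7 rises to a double bond, and the aldehyde is the result. C1-C2 rises to a double bond, while C2-C4 drops to a double bond from the triple bond of the alkyne, so an allene runs from C1 through C2 to C4. C6-C3 drops to a single bond.

That is the bookkeeping, and it says nothing about the route. Three things remain open. Do the changes come in one sweep or with a pause between them? Where on the way does the transition state lie? How high is it?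

To speak about how far a bond has come, a measure is needed: bond orders are Wiberg bond orders in the IAO basis and charges are IAO charges. To speak about heights, a convention is needed as well: energies are given in electronic energy at B3LYP-D3(BJ)/def2-SVP in the gas phase, unless something else is named, and a barrier is counted from the minimum at the reactant end of the path.

On the matter of a pause, along the path the bonds change in one stage. As for the place of the saddle point, the transition state lies at 39% of the stretch of the path in which the bonds change. By another yardstick, judged by how far the bond changes have come, the transition state is early.

What do the two bonds of the ring that are made and unmade look like at that spot? The things to inspect are the gap between C6 and C4 and the stretch of the link from O7 to C1. In the optimised structure, 39% into the stretch of the path in which the bonds change, the electronic energy at B3LYP-D3(BJ)/def2-SVP in the gas phase stands at 23.1 kcal/mol above the minimum at the reactant end of the path; C6-C4 is 2.42 Å long (bond order 0.23), O7-C1 is 1.88 Å long (0.45).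

Which of the two has come further there? The computed bond orders settle it: at the transition state, O7-C1 is further along than C6-C4. Each bond also has its own midpoint on the route. For the one being unmade, O7-C1 reaches half of its change at 38% of the stretch of the path in which the bonds change. For the one being made, C6-C4 reaches half of its change at 59% of that stretch.

Now the height. The path's own top amounts to a 23.1 kcal/mol barrier in electronic energy above the minimum at the reactant end of the path at B3LYP-D3(BJ)/def2-SVP in the gas phase. A sceptic asks whether a second method returns the same figure on the same geometry, and the answer is a 29.5 kcal/mol barrier in electronic energy above the minimum at the reactant end of the path at ωB97M-V/def2-TZVP//B3LYP-D3(BJ)/def2-SVP in the gas phase.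

What remains is the product end. There the points of interest are whether C6 and C4 stand at bonding distance, how much is left between O7 and C1, and where the energy stands relative to the start. According to the calculation, 96% into the stretch of the path in which the bonds change, the electronic energy at B3LYP-D3(BJ)/def2-SVP in the gas phase stands at 12.0 kcal/mol below the minimum at the reactant end of the path; C6-C4 is 1.62 Å long (bond order 0.91), O7-C1 is 2.36 Å long (0.04).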